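`CCC(=O)[N-:5][N+:1](C)=[CH2:9].C[CH:3]=[CH2:6]`

Notes for later; read the drawing carefully. N5 is the nitrogen with the negative formal charge, and it carries the propanoyl group, so a carbonyl carbon is bonded directly to it. N1 is the neighbouring nitrogen with the positive formal charge; it carries a methyl group and is double-bonded to C9. C9 is a methylene end with nothing else on it. So N5, N1 and C9 make a chain of three atoms, and the two outer atoms, N5 and C9, are the ones that pick up new bonds. In the other molecule, C3 and C6 are joined by the double bond; C3 carries a methyl group and one hydrogen, and C6 is a methylene end.

The reaction as drawn, with labels on the reacting atoms: `CCC(=O)[N-:5][N+:1](C)=[CH2:9].C[CH:3]=[CH2:6]>>CCC(=O)[N:5]1[N:1](C)[CH2:9][CH2:6][C@H:3]1C`. As drawn, from left to right, this step is a 1,3-dipolar cycloaddition of an azomethine imine to an alkene.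

Reading the labels across the arrow, C9-C6 forms and N5-C3 forms, so two bonds form and the chain of three atoms closes up with the two alkene carbons. C9-N1 drops to a single bond, and C6-C3 drops to a single bond. The propanoyl group stays on N5, one methyl group stays on N1, and the other stays on C3. In the drawn product the ring has five members, two of them nitrogens, and the molecule carries no formal charges.

Bookkeeping for what comes next: the level is B3LYP-D3(BJ)/def2-SVP in the gas phase, the energies are given in electronic energy and a barrier is counted from the complex of the two partners, unless something else is named. Likewise, the charges are IAO charges and the bond orders are of Wiberg's kind, in the IAO basis. The path runs in one stage.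

For the pairs C9-C6 and N5-C3, the point at 3% of the stretch of the path in which the bonds change has an electronic energy at B3LYP-D3(BJ)/def2-SVP in the gas phase of 3.6 kcal/mol above the complex of the two partners, with 2.79 Å for C9-C6 (bond order 0.06), 2.71 Å for N5-C3 (0.05).

Where does the transition state lie? The transition state comes at 41% of the stretch of the path in which the bonds change.

How high is the barrier? The climb comes out as a 9.5 kcal/mol barrier above the complex of the two partners, in electronic energy at B3LYP-D3(BJ)/def2-SVP in the gas phase. Beside it stands a 13.0 kcal/mol barrier above the complex of the two partners, in electronic energy at ωB97M-V/def2-TZVP//B3LYP-D3(BJ)/def2-SVP in the gas phase.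

How far have the forming bonds come at the transition state? Early or late is judged here by the bond orders: on average the two forming bonds have come 31% of their way at the transition state (early under 40%, late over 60%), which makes it early; the place on the way, in per cent of the stretch, is a second measure.

What lengths and bond orders do C9-C6 and N5-C3 have there? The point at 41% of the stretch of the path in which the bonds change has an electronic energy at B3LYP-D3(BJ)/def2-SVP in the gas phase of 9.5 kcal/mol above the complex of the two partners, with 2.20 Å for C9-C6 (bond order 0.36), 2.35 Å for N5-C3 (0.25).

The path goes on beyond the point at 41% of that stretch: the energy there is still 49.9 kcal/mol above the minimum at the product end of the path. The calculation gives a reaction energy that comes to -40.4 kcal/mol between the minima at the two ends of the path, in electronic energy at B3LYP-D3(BJ)/def2-SVP in the gas phase. The path computed for this step runs through the endo saddle point, though the exo one is lower in energy.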